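A: Here is our amide: `[C:5]([N:3]1[C@H:1](C(=O)N[C@H]([CH2:6]1)CC(C)C)CC)(=[O:2])[C@H:4]1[C@@H](C1)c1ccccc1`

B: Walk me in from the phenyl end.

A: The phenyl ring sits on a cyclopropane, whose carbon C4 is bonded to the carbonyl carbon C5, which carries O2. C5 is also bonded to N3, a nitrogen of the six-membered lactam ring. N3 has two ring neighbours: C6, a plain methylene, and C1, a methine bearing an ethyl group and the lactam carbonyl.

B: And what moves?

A: No bond forms or breaks: this is a rotation about the bond from carbon to nitrogen of a tertiary amide.

B: Who did the numbers?

A: OrbMol v2 (a neural network potential) yielded both geometries and energies.

B: Before those numbers, the forecaster had only the drawing. The forecaster saw O2 beside C6, which left the crowded C1 facing C4, and judged this the less comfortable rotamer, even with the ethyl group free to turn axial. That raised start was taken to trim the barrier. The lactam carbonyl on C1 seemed to make N3 a poorer donor, weakening the partial double bond. The cyclopropane was thought to feed a little into the C5 carbonyl, competing with the nitrogen. Congestion in the ground state was judged to ease on twisting, which put the barrier somewhat under that of an ordinary tertiary amide. The forecaster pictured a saddle point with the nitrogen lone pair out of conjugation, N3 pyramidal, and the axis stretched almost to a single bond.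

A: Now the calculation. C6 and C1 trade places: C6 is on the side of O2 at the outset, C1 at the finish. At the outset the torsion O2-C5-N3-C6 is about -5°, at the top 68°, at the finish about 165°. The torsion angle O2-C5-N3-C1 reads -62° at the top, against about 165° at the outset and about 0° at the finish. At the top C6 and C1 straddle the carbonyl plane and lean toward O2.

B: And the axis?

A: C5-N3 goes from 1.37 Å through 1.44 Å at the top to 1.37 Å. The guess of 1.45 Å for the axis at the saddle point came out 0.01 Å too long. The sum of the three bond angles at N3 moves from 359° through about 340° at the top to 358°.

B: What of the carbonyl carbon's other bonds?

A: At the top C5-O2 stands at 1.21 Å; it is 1.22 Å at the outset and 1.22 Å at the finish. C5-C4 is 1.48 Å at the top, against 1.49 Å at the outset and 1.50 Å at the finish.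

B: And the energy?

A: The zero is the starting form, with gas-phase electronic energy, unless said otherwise. The computation returns a climb of 17.5 kcal/mol in electronic energy to the saddle point and a free energy barrier of 17.7 kcal/mol at 298 K (low modes after Grimme). The barrier rests on one starting conformer.

B: For the barrier in electronic energy the forecast stood at 15.5 kcal/mol, 2.0 kcal/mol too low.

A: The potential approximates ωB97M-V with def2-TZVPD.

B: How do the two ends compare?

A: The end minus the start comes to 0.8 kcal/mol in electronic energy, and the two count as level. The free energy of the step at 298 K comes to 0.8 kcal/mol.

B: Is there another route?

A: Just one of the two paths over the top was followed.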